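How high is the barrier in this step? I turn to the drawing.

`[Rh+2:5]<-1<-2<-3<-4([O:3]C(C(C)(C)C)=[O:2])(<-[n:1]5c6c(cnn6C)c(oc5-c5[cH:4]cccc5C)=O)<-[c]5(C)[c]1([c]4([c-]2([c]35C)C)C)C>>[Rh+2:5]<-1<-2<-3<-4<-5(<-[c-]6(C)[c]2(C)[c]3([c]4(C)[c]56C)C)([c:4]2c(-c3oc(c4cnn(C)c4[n:1]31)=O)c(C)ccc2)<-[O:3]=C([OH:2])C(C)(C)C`

At the start Rh5 bears pentamethylcyclopentadienyl and pivalate. N1 of the fused heterocycle sits on Rh5 as well, O3 ties the pivalate to the metal, and O2 has no bond to it. The step is a carbon-hydrogen cleavage at rhodium in which a bound carboxylate takes the hydrogen. In the drawing Rh5-C4 and H4-O2 form while C4-H4 breaks. Both energies and geometries were taken from the neural network potential OrbMol v2. The aryl ring hangs on the carbon next to N1, with C4-H4 at one ortho position and a methyl at the other. The end drawing holds a five-membered ring through Rh5, N1 and C4, and the acid stays on the metal through O3.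

The forecaster, given the drawing, the type of step and a note on the start, and no number, took the metal for a cationic, electron-poor rhodium centre capped by an electron-rich ring. It reasoned that no chelate had to open first, as the free O2 already lay by H4, and this pointed to a moderate barrier. It pictured a concerted, six-membered deprotonation, with rhodium attacking C4 while O2 pulled H4 away, the positive metal acidifying the hydrogen and the bulky ring crowding the saddle point. It judged that the other ortho methyl helped present C4-H4 at the start but was pushed against the ring oxygen as the five-membered metallacycle neared planarity, and that this strain raised both saddle point and product. It weighed the strong rhodium-aryl bond against pivalic acid held only through O3, and leaned to a slightly uphill product. It placed the saddle point fairly late in metal-carbon contact, with the hydrogen roughly shared.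

Now the calculation. OrbMol v2 imitates ωB97M-V/def2-TZVPD, and a small network trained at this level on like steps corrected its electronic energies. The system is a cation with one charge, treated without a counterion. The zero is the starting minimum, in gas-phase electronic energy. I read a 7.6 kcal/mol barrier. The barrier comes from one starting conformer. The barrier starts from the form with a free carboxylate arm, not from the chelate. The guess for the barrier, 16.0 kcal/mol, turned out 8.4 kcal/mol too high. Electronic energies hold no zero-point energy, while a hydrogen moves in this step. The second minimum sits 11.3 kcal/mol below the first. The guess of 3.0 kcal/mol for the end minus the start came out 14.3 kcal/mol too high. That leaves 18.9 kcal/mol for the reverse step.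

I walk the bonds now. Rh5-C4 moves from 2.72 Å through 2.23 Å in the transition state to 2.03 Å. On Rh5-C4 at the saddle point the forecaster offered 2.24 Å, which is 0.01 Å too long. In the first minimum C4-H4 is 1.09 Å, at the transition state 1.31 Å. For C4-H4 in the transition state the forecast came to 1.33 Å, 0.02 Å too long. H4-O2 runs from 1.34 Å in the transition state to 0.98 Å in the second minimum. Then the atoms around the metal. At the transition state Rh5-N1 stands at 2.16 Å; it is 2.18 Å in the first minimum and 2.14 Å in the second minimum. In the first minimum Rh5-O3 is 2.03 Å, at the saddle point 2.10 Å, in the second minimum 2.17 Å. The angle C4-H4-O2 is 165° in the transition state. The angle N1-Rh5-C4 is 76° at the saddle point and 78° in the second minimum. The angle O3-Rh5-C4 measures 98° at the saddle.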